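`[BH3-:8][NH3+:1].N#CC[N:7]=[CH2:6]>>[BH2:8][NH2:1].N#CC[NH:7][CH3:6]`

`[BH3-:8][NH3+:1].Brc1ccc([N:7]=[CH2:6])cc1>>[BH2:8][NH2:1].Brc1ccc([NH:7][CH3:6])cc1`

One class holds both reactions shown: taken from left to right as drawn, either one is a transfer of two hydrogens from an amine borane to an imine.

Same in both: the amine borane on the left-hand side, with H8 on B8 and H1 on N1, and an imine with a methylene end at C6 and a double bond C6-N7. So the cyanomethyl member and the 4-bromophenyl member each start from two molecules, amine borane plus imine. The right-hand side also has two molecules. One holds B8 and N1, with two hydrogens on each and no formal charges. The other is a secondary amine, with a methyl group at C6 and a hydrogen on N7. For both members: H1-N7 and H8-C6 are the new bonds, H1-N1 and B8-H8 are gone, and C6-N7 drops to a single bond.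

Now the one group that changes, the group on N7. In the cyanomethyl member it is joined to N7 through its methylene carbon, and the cyano group sits on that carbon. In the 4-bromophenyl member it is a benzene ring bonded to N7 through a ring carbon, with bromine at the para position. On both sides of either reaction, the group is bonded directly to N7, one of the atoms whose bonds change.

Only the medium changes; the reaction energies stay electronic and at B3LYP-D3(BJ)/def2-SVP; the same structures, those optimised in the gas phase, are used in both media; either member's reaction energy is a difference between the separate, relaxed molecules of the two sides: right-hand side less left-hand side; which member has the lower, that is the more negative, reaction energy is said only for differences above 1.0 kcal/mol.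

Taken in the gas phase, the reaction energy is -35.3 kcal/mol in the cyanomethyl member's case and -36.0 kcal/mol in the 4-bromophenyl member's; neither is named as the lower, since 0.7 kcal/mol is too close to call.

The cyanomethyl member has a reaction energy of -29.0 kcal/mol in a conductor-like polarizable continuum model of toluene, the 4-bromophenyl member one of -30.5 kcal/mol: the 4-bromophenyl member is lower in reaction energy by 1.5 kcal/mol.

The 4-bromophenyl member's reaction energy less the cyanomethyl member's equals the energy of an exchange on paper, in which the 4-bromophenyl member's reaction runs forwards and the cyanomethyl member's backwards.

As the medium changes, the cyanomethyl member's reaction energy shifts by +6.3 kcal/mol, the 4-bromophenyl member's by +5.5 kcal/mol; the difference reads -0.7 kcal/mol in the gas phase and -1.5 kcal/mol in the conductor-like model of toluene and so changes by 0.8 kcal/mol.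

Within the class (151 counted pairs from 125 reactions), 0.3 kcal/mol is the median size of a difference's change, 6.0 kcal/mol that of a reaction energy's shift; in eight pairs out of ten the change is 0.6 kcal/mol or less; of 95 pairs with a lower member in the gas phase, that member is still the lower in the conductor-like model of toluene in 93, the other one in none, and the call is too close in 2; this pair is one of the pairs counted for the class.

If a further pair from the class is to be judged, the difference in the gas phase is kept as the estimate in the conductor-like model of toluene, with 0.6 kcal/mol either way covering eight cases out of ten; the lower member stays the lower in 93 of 95 pairs that can be ranked; for a single reaction energy the median shift is 6.0 kcal/mol: at least twice a difference's 0.3 kcal/mol; agreement between the two settings is counted; the accuracy of the continuum model is a separate matter.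

For this pair the rule is off by 0.8 kcal/mol, a miss outside the 0.6 kcal/mol that covers eight pairs in ten; and a ranking is possible in the conductor-like model of toluene (the 4-bromophenyl member lower) but not in the gas phase.

How often such an estimate holds was counted on some computed cases of the class; for further cases it may hold less often.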